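`CC(=O)N(C)C[CH2:3][C:1](=O)[CH:6]=[N+:2]=[N-:8]`

A: In both reactions the reacting core stays the same: a carbonyl carbon C1, bonded to the methylene C3 and to C6, with C6 carrying the diazo nitrogens N2 and N8. The acetyl(methyl)amino member is drawn as `CC(=O)N(C)C[CH2:3][C:1](=O)[CH:6]=[N+:2]=[N-:8]>>CC(=O)N(C)C[CH2:3][CH:6]=[C:1]=O.[N:2]#[N:8]`, the cyclobutyl member as `O=[C:1]([CH:6]=[N+:2]=[N-:8])[CH2:3]CC1CCC1>>[N:8]#[N:2].O=[C:1]=[CH:6][CH2:3]CC1CCC1`.

B: What do the labels say happens to that core?

A: C3-C6 forms, C3-C1 breaks and C6-N2 breaks, all in the same step. C1-C6 rises to a double bond, so the chain ends as a ketene, and N2-N8 rises to a triple bond as N2 and N8 leave as dinitrogen.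

B: And the one thing that differs?

A: The group at the end of the chain. A second methylene is bonded to C3. In one member it carries a cyclobutyl ring of four carbons, in the other a nitrogen bearing a methyl and an acetyl group. The group stands off the reacting atoms, with that methylene between it and C3.

B: Then two things are open. Does a group placed there reach the barrier at all? And does it reach the bonds at the transition state?

A: Take the barrier. What follows is electronic energy at ωB97M-V/def2-TZVP on geometries from B3LYP-D3(BJ)/def2-SVP in the gas phase, with each barrier counted from the reactant at its lowest located minimum, wherever nothing else is named. The calculation gives a barrier of 33.4 kcal/mol in electronic energy above the reactant at its lowest located minimum at ωB97M-V/def2-TZVP//B3LYP-D3(BJ)/def2-SVP in the gas phase for the cyclobutyl member. Beside it stands a barrier of 34.4 kcal/mol in electronic energy above the reactant at its lowest located minimum at ωB97M-V/def2-TZVP//B3LYP-D3(BJ)/def2-SVP in the gas phase for the acetyl(methyl)amino member. Set side by side, the barrier in electronic energy above the reactant at its lowest located minimum at ωB97M-V/def2-TZVP//B3LYP-D3(BJ)/def2-SVP in the gas phase of the acetyl(methyl)amino member lies 1.1 kcal/mol above that of the cyclobutyl member.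

B: Now the transition states. Charges are IAO charges and bond orders are Wiberg bond orders in the IAO basis, at B3LYP-D3(BJ)/def2-SVP. With the group nearest C3, how does the new bond C3-C6 stand beside C6-N2 in each member?

A: At the transition state of the cyclobutyl member, C6-N2 is further along than C3-C6, and C6-N2 is further along than C3-C6 at the transition state of the acetyl(methyl)amino member.

B: And the bond that C3 gives up, C3-C1?

A: C6-N2 is further along than C3-C1 at the transition state of the cyclobutyl member, and at the transition state of the acetyl(methyl)amino member, C6-N2 is further along than C3-C1.

B: Where on the path do the two saddle points lie, and how evenly do the bonds change?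

A: The transition state is early in both members, and the two members are about the same in the mean share of their change in bond order that the three forming and breaking bonds have made, the charge on C3, the charge on C1, the charge on C6 and the synchronicity, all at the transition state.

B: What about the nitrogen that C6 lets go?

A: The optimised structures have N2 with a charge of 0.05 e at the transition state of the cyclobutyl member, next to N2 with a charge of 0.03 e at the transition state of the acetyl(methyl)amino member.

B: Where does the step end?

A: With the ketene and dinitrogen apart, the reaction energy in electronic energy between the separate, relaxed molecules of the two sides at ωB97M-V/def2-TZVP//B3LYP-D3(BJ)/def2-SVP in the gas phase for the cyclobutyl member, -32.3 kcal/mol, is lower than that for the acetyl(methyl)amino member, -31.1 kcal/mol.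

B: And the barriers at the level of the geometries?

A: There, the barrier in electronic energy above the reactant at its lowest located minimum at B3LYP-D3(BJ)/def2-SVP in the gas phase for the cyclobutyl member, 43.6 kcal/mol, and that for the acetyl(methyl)amino member, 43.2 kcal/mol, are about the same.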